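What sits on the reacting atoms, as drawn? In `[CH:9]#[C:2][C:4]([NH2:7])=O` N7 bears two hydrogens and is bonded to the carbonyl carbon C4. C4 is bonded to C2, and C2 is triply bonded to the terminal carbon C9, which bears one hydrogen. In `[CH:9]#[C:2][C:4](=O)[NH:7]C` a methyl group replaces one of the hydrogens on N7, and everything else stays as drawn. The step takes `[CH:9]#[C:2][C:4]([NH2:7])=O` to `[NH2:7][CH:9]=[C:2]=[C:4]=O` and `[CH:9]#[C:2][C:4](=O)[NH:7]C` to `C[NH:7][CH:9]=[C:2]=[C:4]=O`: N7-C9 forms, N7-C4 breaks, and the reacting atoms form a ring of four atoms at the transition state. The methyl group sits directly on the one atom that both gains a bond and loses a bond.

What should a methyl group do there? The forecaster reasoned that an alkyl group would raise the energy of the nitrogen lone pair and make it a better donor. The attack on C9 should then be easier. A more donating nitrogen should also support the charge that accumulates as the bond to C4 loosens. The forecaster argued that the same donation would help the reactant by a modest increment, while the transition state would demand far more of the nitrogen. The forecaster concluded that the methyl member would have the lower barrier, and it guessed a margin for the gap.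

Barriers are counted from the minimum at the reactant end of the path; unless something else is named they are given in electronic energy, in the gas phase, at ωB97M-V/def2-TZVP//B3LYP-D3(BJ)/def2-SVP. The direction comes first: the blind forecast that the methyl member would have the lower barrier holds: the barrier in electronic energy above the minimum at the reactant end of the path at ωB97M-V/def2-TZVP//B3LYP-D3(BJ)/def2-SVP in the gas phase for the methyl member, 63.6 kcal/mol, is lower than that for the hydrogen member, 65.0 kcal/mol. For the size, the blind forecast of 2.0 kcal/mol for the gap by which the methyl member would lie below the other, both barriers taken in electronic energy above the minimum at the reactant end of the path at ωB97M-V/def2-TZVP//B3LYP-D3(BJ)/def2-SVP in the gas phase, came out 0.6 kcal/mol too large, which counts as a hit. What is the gap itself? The barrier in electronic energy above the minimum at the reactant end of the path at ωB97M-V/def2-TZVP//B3LYP-D3(BJ)/def2-SVP in the gas phase of the methyl member lies 1.4 kcal/mol below that of the hydrogen member.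

Two barriers leave the structures open, and those have to be known next. By bond order is meant the Wiberg bond order in the IAO basis, by charge the IAO charge, at B3LYP-D3(BJ)/def2-SVP. How far does N7 stand from its two carbons at the top of the path? For the hydrogen member, N7-C4 at the transition state of the hydrogen member, 1.57 Å, is shorter than N7-C9, 1.88 Å. For the methyl member, N7-C9 at the transition state of the methyl member, 1.90 Å, is longer than N7-C4, 1.55 Å. Do the members part on these distances, or on the carbons at either end? The two members are about the same in the N7-C9 distance, the N7-C4 distance, the charge on C9 and the charge on C4, all at the transition state. And the position on the path? The transition state is early in both members.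

That leaves the atom that carries the group. The charge on N7 at the transition state of the methyl member, -0.30 e, is more positive than that at the transition state of the hydrogen member, -0.46 e.

Where does the step end? The reaction energy in electronic energy between the minima at the two ends of the path at ωB97M-V/def2-TZVP//B3LYP-D3(BJ)/def2-SVP in the gas phase for the hydrogen member, 1.7 kcal/mol, and that for the methyl member, 2.5 kcal/mol, are about the same.

Does the gap hang on the method? The hydrogen member has a barrier of 66.2 kcal/mol in electronic energy above the minimum at the reactant end of the path at B3LYP-D3(BJ)/def2-SVP in the gas phase for the hydrogen member. The methyl member has a barrier of 65.1 kcal/mol in electronic energy above the minimum at the reactant end of the path at B3LYP-D3(BJ)/def2-SVP in the gas phase for the methyl member.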